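I look at the drawing before I change anything. The starting molecule is `CC[C@H](N)C(C)=O`, with labels `C[C:7](=[O:4])[C@@H:6](N)[CH2:5]C`. It is an open chain of atoms, and there is no ring in it. C7 is the carbonyl carbon. It carries a methyl group, the double bond to O4 and a single bond to C6. C6 is a stereocentre, and the amino group is on it. The neighbour of C6 on the far side is C5, a methylene carbon with a methyl group. One of the two hydrogens on C5 I will call H5. I have a ketone, an amine beside it and an ethyl tail.

The labels are carried from one step into the next, so that an atom has one label throughout. Where a molecule has several like atoms, which of them gets the label is our convention, no finding. From the first structure to the last, by the labels: C7-H5 and O4-C5 are there at the end and were not at the start; C5-H5 was there at the start and is not at the end; C6-C7 breaks and forms again on the way.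

I keep that as a map and ask my questions. What does the first step do to this skeleton? What molecules does it leave? How high is each barrier, and how far has each bond come at each saddle point? I take one step, finish it, then turn to the next.

On the first step: in step 1 C7-H5 forms and C5-H5 and C6-C7 break. I read that on the drawing. In the reactant C6 and C7 are neighbours. In the products they belong to two molecules. The products are `C/C=C/N` and `CC=O`, with labels `C/[CH:5]=[CH:6]/N` and `C[CH:7]=[O:4]`. The molecule with C7 is an aldehyde. C7 has its methyl group, its double bond to O4, and now the former H5. The other molecule has the amino group on C6. In the products C5 is not bonded to H5. C6-C5 rises to a double bond, drawn as the E isomer. C6 is not a stereocentre in this product. I check the atoms. The two products carry every atom of the reactant. At the saddle point the reacting atoms form a ring of four atoms: C5, C6, C7 and H5.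

Now I need an energy, and I need to know what kind it is.

At B3LYP-D3/TZVP in the gas phase, all energies are electronic energies, without zero-point or thermal corrections; a barrier counts from the side before its step, each molecule optimised on its own. A trained classifier tied each saddle point to its reaction in the RGD1 data set, which reports no path followed from any of them at a DFT level; the energies, at B3LYP-D3/TZVP, are the set's own; bond orders and charges are ours, at B3LYP-D3(BJ)/def2-SVP on its geometries.

For this fragmentation the calculation finds a barrier of 76.2 kcal/mol for step 1. Beside it stands a reaction energy of 22.9 kcal/mol for step 1. How does the ring of reacting atoms look at the top? The saddle point shows lengths of 1.23 Å for C7-H5 and 1.68 Å for C5-H5 and 1.75 Å for C6-C7 at the saddle point of step 1. I also want bond orders. For those, the charges are IAO charges and the bond orders are of Wiberg's kind, in the IAO basis, at B3LYP-D3(BJ)/def2-SVP on the data set's geometries. For the two bonds to the hydrogen I find C7-H5 with a bond order of 0.63 at the saddle point of step 1, and C5-H5 with a bond order of 0.22. The two carbon-carbon sides of the ring show C6-C7 with a bond order of 0.65, and C6-C5 with a bond order of 1.15. I commit to that picture and turn the page.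

The reactants of the second step are the two molecules I have just drawn, `C[CH:7]=[O:4]` and `C/[CH:5]=[CH:6]/N`. On the second step: in step 2 C7-C6 and O4-C5 form. I pair the atoms. C7 pairs with C6. O4 pairs with C5. Two double bonds meet, four atoms take part, two new single bonds form, so a ring closes. The product is `C[C@@H]1O[C@H](C)[C@H]1N`, with labels `C[C@H:7]1[O:4][C@@H:5](C)[C@@H:6]1N`. It is a ring of four atoms, one oxygen and three carbons. Around the ring I read O4, C5, C6, C7. C7 carries a methyl group and the former H5. C5 carries a methyl group. C6 carries the amino group. C6-C5 drops to a single bond, and C7-O4 drops to a single bond. All three ring carbons are drawn as stereocentres. At the saddle point the reacting atoms form a ring of four atoms.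

Which of the two new bonds has come further there? The optimised structure has lengths of 1.86 Å for C7-C6 and 2.13 Å for O4-C5 at the saddle point of step 2. In bond orders I read C7-C6 with a bond order of 0.53, and O4-C5 with a bond order of 0.30. The other two sides of the ring show C6-C5 with a bond order of 1.21, and C7-O4 with a bond order of 1.24. For the ring closure I get a barrier of 58.5 kcal/mol for step 2. Next to it stand a reaction energy of -0.8 kcal/mol for step 2 and a reverse barrier of 59.3 kcal/mol for step 2.

The last side is reached. What does the profile look like when the two steps are laid end to end?

The data set computed each step by itself, as a separate entry. Laying them end to end is our doing: one entry's product side is the next entry's reactant side, and its energies in the two entries agree within 0.05 kcal/mol. Nothing in the numbers says that a molecule would take this road.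

With that said, I set the numbers on one scale. I put the two measures side by side: the largest barrier is step 1's, 76.2 kcal/mol; the largest rise, 81.4 kcal/mol, runs from the starting molecule to step 2's saddle point: judged by electronic energy, no step of this chain is called the slowest. I spell the rise out: from the starting molecule to the saddle point of step 2 this chain rises by 81.4 kcal/mol: the largest rise from any of its points to a later saddle point. Where I stop: this chain ends 22.1 kcal/mol above the starting molecule. For the top of this road, no point of this chain lies higher than the saddle point of step 2, 81.4 kcal/mol above the starting molecule. The bookkeeping for that height: step 2's barrier, 58.5 kcal/mol, is counted from the products of step 1, which lie 22.9 kcal/mol above the starting molecule: so the saddle point of step 2 lies 81.4 kcal/mol above the starting molecule. Last, I stand at the two molecules in the middle and look in both directions: the way on from the products of step 1, 58.5 kcal/mol to get over step 2's saddle point, is higher than the way back, 53.3 kcal/mol to get over step 1's.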